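The forecaster had the structures, the list of bonds that change, the level, the medium and the question in front of it. It could not see a single energy, length, bond order or charge from the calculation. The step as drawn is `C[Si](C)(C)[CH2:8][c:7]1[n:6][o:2][c:4](=O)[o:9]1>>C[Si](C)(C)[CH2:8][N:6]=[C:7]=[O:9].O=[C:4]=[O:2]`. The step drawn here, read from left to right, is a loss of carbon dioxide from a dioxazolone to an isocyanate (the Lossen type).

Start with what the drawing gives. The starting material is a five-membered ring with a carbonyl group on one ring carbon and a trimethylsilylmethyl group on the other. In labels, C7 carries C8, N6 and O9, while C4 carries O2, O9 and the carbonyl oxygen. N6 is bonded to C7 and O2. Three bonds have to break, C8-C7, N6-O2 and C4-O9, and one has to form, C8-N6. C4 and O2 leave with the carbonyl oxygen as carbon dioxide. C8, N6, C7 and O9 stay behind as the isocyanate. C7-N6 and C7-O9 gain double-bond character in the isocyanate, and O2-C4 gains it in carbon dioxide.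

The forecaster pictured all of this happening in one motion. The forecaster reasoned that the weak N6-O2 bond would give way first. The forecaster mistook C7 for the atom left electron poor as that bond stretched, which in a Lossen-type step is the nitrogen, N6. In the forecaster's picture, that electron deficiency should pull C8 toward N6 and let C4-O9 lengthen to release carbon dioxide. The forecaster argued that the barrier should come from losing the stability of the ring and from cleaving two ring bonds before C8-N6 was well formed. At the transition state N6-O2 should be well broken. C8-N6 should still be long, since it was expected to trail the ring opening. Bond breaking would be advanced by then, and the new bond would only be partly made. The products were expected to be much more stable than the reactant. The forecaster concluded that the transition state would be central.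

Now for the calculation. Unless something else is named, an energy here is an electronic energy at PBE0-D3(BJ)/def2-SVP on geometries from B3LYP-D3(BJ)/def2-SVP in the gas phase, and a barrier is counted from the minimum at the reactant end of the path. Take the overall balance of the step: the calculation has a -33.5 kcal/mol reaction energy in electronic energy between the minima at the two ends of the path at PBE0-D3(BJ)/def2-SVP//B3LYP-D3(BJ)/def2-SVP in the gas phase. To get there the molecule has to pay a 45.7 kcal/mol barrier in electronic energy above the minimum at the reactant end of the path at PBE0-D3(BJ)/def2-SVP//B3LYP-D3(BJ)/def2-SVP in the gas phase. The blind forecast of 36.0 kcal/mol for the barrier in electronic energy above the minimum at the reactant end of the path at PBE0-D3(BJ)/def2-SVP//B3LYP-D3(BJ)/def2-SVP in the gas phase lies 9.7 kcal/mol under the calculated value.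

Next comes the geometry at the top of that climb, which is a saddle point with a single imaginary frequency of 402i cm-1. Begin with the one bond being made. The finished isocyanate has a C8-N6 distance of 1.43 Å at the product end of the path, against a C8-N6 distance of 2.19 Å at the transition state. The forecast of 2.15 Å for C8-N6 is 0.04 Å shorter than the calculated value and counts as a hit.

Then the nitrogen-oxygen bond of the ring. The path runs from an N6-O2 distance of 1.42 Å at the reactant end of the path to an N6-O2 distance of 1.95 Å at the transition state. The forecast of 1.95 Å for N6-O2 is exactly the calculated value and counts as a hit.

Two breaking bonds remain. The ring bond on O9 starts with a C4-O9 distance of 1.38 Å at the reactant end of the path and stands at a C4-O9 distance of 2.16 Å at the transition state. The bond that C8 has to give up starts with a C8-C7 distance of 1.47 Å at the reactant end of the path and stands at a C8-C7 distance of 1.55 Å at the transition state.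

Distances give only part of the story, so bonding comes next. By bond order is meant the Wiberg bond order in the IAO basis, by charge the IAO charge, at B3LYP-D3(BJ)/def2-SVP. On the breaking bonds, the bond order of C8-C7 at the transition state, 0.86, is larger than that of N6-O2, 0.33, and the bond order of C4-O9 at the transition state, 0.18, is smaller than that of N6-O2, 0.33. The saddle point also shows a bond order of 1.57 for C7-N6 at the transition state, a bond order of 1.49 for C7-O9 and a bond order of 1.69 for O2-C4. The ring oxygen O9 carries a charge of -0.31 e on O9 at the reactant end of the path, then a charge of -0.49 e on O9 at the transition state. The other ring oxygen, O2, carries a charge of -0.22 e on O2 at the reactant end of the path, then a charge of -0.30 e on O2 at the transition state.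

What moves in the motion over the top? N6-O2 makes up 45% of the stretching of the four forming and breaking bonds in the imaginary mode, and C4-O9 makes up 37% of the stretching of the four forming and breaking bonds in the imaginary mode. For the carbon that travels, C8-N6 makes up 16% of the stretching of the four forming and breaking bonds in the imaginary mode, and C8-C7 makes up 2% of the stretching of the four forming and breaking bonds in the imaginary mode.

That leaves the question of how far each bond has come. C8-N6 has covered 15% of the way to its product bond order at the transition state, and C8-C7 has covered 19% of the way to its product bond order. In the ring, N6-O2 has covered 66% of the way to its product bond order, and C4-O9 has covered 82% of the way to its product bond order. The guess that N6-O2 would give way first does not hold at the transition state, where C4-O9 is further broken. The four forming and breaking bonds have made 46% of their change in bond order on average. The blind forecast that the transition state would be central holds: the transition state is central.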